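`CO[B-:4](OC)([c:9]1cccnc1)[N:7](C)[Cl:1]`

Notes on one saddle point and the several numbers that get called its barrier. Start with the reactant as drawn. B4 carries four groups: two methoxy groups, the pyridine ring through C9, and N7. It also bears the formal negative charge. N7 is bonded to B4 and holds a methyl group and Cl1, so the ring carbon C9 and the chlorine stand on neighbouring atoms. The pyridine ring is a six-membered ring with a single nitrogen. Written out, the step is `CO[B-:4](OC)([c:9]1cccnc1)[N:7](C)[Cl:1]>>CO[B:4](OC)[N:7](C)[c:9]1cccnc1.[Cl-:1]`. The step drawn here, read from left to right, is a shift of carbon from boron to nitrogen with loss of chloride.

Comparing the two sides: C9-N7 forms, C9-B4 breaks and N7-Cl1 breaks. On the right, B4 holds three groups and has no formal charge, N7 holds the ring, the methyl group and B4, and Cl1 is a free chloride anion.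

What is open? How high is the climb to the saddle point? Counted from which starting point? How far does that number move when the level of theory or the medium changes while the structures stay put? And where does the step end up in energy?

The convention for the numbers here: the setting, unless another is named: electronic energy, ωB97M-V/def2-TZVP//B3LYP-D3(BJ)/ma-def2-SVP (with p functions on hydrogen), a conductor-like polarizable continuum model of tetrahydrofuran, with a barrier measured from the reactant at its lowest located minimum; the geometries were optimised in that medium too. The saddle point then carries a 23.8 kcal/mol barrier above the reactant at its lowest located minimum, in electronic energy at ωB97M-V/def2-TZVP//B3LYP-D3(BJ)/ma-def2-SVP (with p functions on hydrogen) in a conductor-like polarizable continuum model of tetrahydrofuran.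

Now the zero. The reactant's lowest minimum and the minimum at the end of the path are separate starting points, and each has to be named whenever a barrier gets quoted. The same saddle point also has a 20.9 kcal/mol barrier above the minimum at the reactant end of the path, in electronic energy at ωB97M-V/def2-TZVP//B3LYP-D3(BJ)/ma-def2-SVP (with p functions on hydrogen) in a conductor-like polarizable continuum model of tetrahydrofuran.

Next comes the level of theory, with the geometries untouched. In the calculation, keeping the structures of the saddle point and of the minima on both sides as B3LYP-D3(BJ)/ma-def2-SVP (with p functions on hydrogen) gave them, the barrier in electronic energy above the reactant at its lowest located minimum in a conductor-like polarizable continuum model of tetrahydrofuran is 13.1 kcal/mol at B3LYP-D3(BJ)/ma-def2-SVP (with p functions on hydrogen), 15.6 kcal/mol at B3LYP-D3(BJ)/def2-TZVP, 24.6 kcal/mol at M06-2X/def2-TZVP, 19.7 kcal/mol at PBE0-D3(BJ)/def2-TZVP and 23.8 kcal/mol at ωB97M-V/def2-TZVP.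

Last, the surroundings, with three continuum media to go through. Going from the gas phase to a conductor-like polarizable continuum model of tetrahydrofuran at B3LYP-D3(BJ)/ma-def2-SVP (with p functions on hydrogen), both on the geometries optimised in a conductor-like polarizable continuum model of tetrahydrofuran, in electronic energy, lowers the barrier, counted from the reactant at its lowest located minimum, by 5.5 kcal/mol. For the second medium, going from the gas phase to a conductor-like polarizable continuum model of dichloromethane at B3LYP-D3(BJ)/ma-def2-SVP (with p functions on hydrogen), both on the geometries optimised in a conductor-like polarizable continuum model of tetrahydrofuran, in electronic energy, lowers the barrier, counted from the reactant at its lowest located minimum, by 5.7 kcal/mol. For the third, going from the gas phase to a conductor-like polarizable continuum model of water at B3LYP-D3(BJ)/ma-def2-SVP (with p functions on hydrogen), both on the geometries optimised in a conductor-like polarizable continuum model of tetrahydrofuran, in electronic energy, lowers the barrier, counted from the reactant at its lowest located minimum, by 6.7 kcal/mol.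

Now the far end of the step. The step has a reaction energy of -66.6 kcal/mol between the minima at the two ends of the path, in electronic energy at ωB97M-V/def2-TZVP//B3LYP-D3(BJ)/ma-def2-SVP (with p functions on hydrogen) in a conductor-like polarizable continuum model of tetrahydrofuran. It also has a reaction energy of -74.9 kcal/mol between the minima at the two ends of the path, in electronic energy at B3LYP-D3(BJ)/ma-def2-SVP (with p functions on hydrogen) in a conductor-like polarizable continuum model of tetrahydrofuran.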